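The bonds to be made and broken are read off the labelled reaction `C1CC1[NH2+:9][BH3-:1].C1CC([N:7]=[CH2:3])C1>>C1CC1[NH:9][BH2:1].C1CC([NH:7][CH3:3])C1`. The step drawn here, read from left to right, is a transfer of two hydrogens from an amine borane to an imine. Two bonds form, H9-N7 and H1-C3, and two break, H9-N9 and B1-H1. In the amine borane, N9 carries a cyclopropyl group and H9 and is bonded to B1, which holds H1 and two further hydrogens. The drawing puts a formal positive charge on N9 and a formal negative charge on B1. In the imine, N7 carries a cyclobutyl group and has a double bond to C3, a methylene end with two hydrogens; N7 holds no hydrogen. H9 passes from N9 to N7, and H1 passes from B1 to C3. C3-N7 drops to a single bond. The boron-containing product is drawn without formal charges, with one hydrogen on N9 and two on B1. In the other product, N7 is an amine nitrogen holding the former H9, and C3 is the carbon of a methyl group that includes H1. The level is B3LYP-D3(BJ)/def2-SVP throughout, and the kind of energy is electronic; barriers are heights above the separated molecules; a solvent model enters by single points alone, on the geometries optimised in the gas phase. From the gas phase to a conductor-like polarizable continuum model of acetonitrile this step's barrier goes from 4.5 kcal/mol to 11.4 kcal/mol; that makes a shift of +6.9 kcal/mol. In the class as counted, 117 steps, a median shift of +9.4 kcal/mol is found, and a span of +6.9 kcal/mol to +11.1 kcal/mol for eight of ten; this step, itself counted, lies at the lower edge of that span. As for a further step of this class, add 9.4 kcal/mol to the value in the gas phase, and the result estimates that step's barrier in the conductor-like model of acetonitrile; the margin on that is 2.5 kcal/mol, the span's greatest distance from the median; such a margin leaves the continuum model's own error aside. This step's barrier by the rule is 4.5 kcal/mol plus 9.4 kcal/mol, which is 13.9 kcal/mol; the calculation in the conductor-like model of acetonitrile gives 11.4 kcal/mol, so that 2.5 kcal/mol lies between the two, inside the margin; had nothing been added, 6.9 kcal/mol would lie between the two. This step's gas-phase barrier is better taken from ωB97M-V/def2-TZVP, which on the same geometries gives 12.5 kcal/mol.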